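How high is the barrier of the step `c1(ccccc1)C(c1n2cccc2cc(c1C)C(=O)/[CH:8]=[CH:6]/c1ccc(F)cc1)=O.[cH:5]1[cH:1][cH:2][cH:4]o1>>c1cc(ccc1[C@@H:6]1[C@@H:5]2O[C@H:4]([C@H:8]1C(c1cc3n(ccc3)c(C(=O)c3ccccc3)c1C)=O)[CH:2]=[CH:1]2)F`, and how long are the two new bonds at its transition state?

The substrate holds a carbon-carbon double bond, C8-C6, with the ketone carbonyl on C8 and the fluorophenyl group on C6. In the furan, C5 and C4 are the two carbons bonded to the ring oxygen; C1 is bonded to C5, C2 is bonded to C4, and C1 and C2 are bonded to each other. Two bonds form, C6-C5 and C8-C4. In the product the oxygen bridges C5 and C4, C1-C2 is a double bond and C8-C6 is a single bond. This is a Diels-Alder reaction.

The forecaster had the drawings, the changing bonds, the method and what was asked, but no number. The forecaster reasoned that the ketone would draw electron density from the alkene and lower its acceptor orbital. It reasoned that electrons should flow from the furan to the enone. The forecaster expected the largest acceptor coefficient on C6 and thought the furan should attack there first. Enolate character should then develop on C8, and oxocarbenium-like character should develop on the furan fragment. The forecaster judged that C6-C5 should be the shorter and more advanced bond, and it expected C8-C4 to stay clearly longer. The forecaster thought that the fluorophenyl group on C6 would moderate this imbalance.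

For the barrier the forecaster expected several costs. The furan would lose the stabilisation of its ring, and the alkene would give up conjugation with the aryl ring and the carbonyl group. The forecaster thought a single ketone would be only a moderate activator. The aryl group should further hinder approach to C6. The forecaster reasoned that an electronic energy would carry no entropy penalty. It expected dispersion attraction between the furan and the large substrate to help, and the polar character of the approach should help a little too.

A neural network potential named OrbMol v2 provided the energies and coordinates. The potential was built to copy ωB97M-V/def2-TZVPD. A small network taught on similar steps at the potential's target DFT level corrected both geometries and energies. Values are gas-phase electronic energy, measured from the isolated molecules. For the overall step the calculation places an energy of reaction of -12.7 kcal/mol between the separated, relaxed molecules of both sides. The step has a barrier that comes to 21.3 kcal/mol. The blind forecast of 20.0 kcal/mol for the barrier lies 1.3 kcal/mol under the calculated value. A single initial conformer lies behind the barrier.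

Charges and Wiberg bond orders are those of GFN2-xTB. The computed structure shows C8-C6 with a bond order of 1.39 at the transition state. Around the furan ring stand C5-C1 with a bond order of 1.30, C1-C2 with a bond order of 1.56 and C2-C4 with a bond order of 1.30. The two new bonds show C6-C5 with a bond order of 0.39 and C8-C4 with a bond order of 0.36.

For scale, the product has a C6-C5 distance of 1.57 Å at the end of the path and C8-C4 at 1.55 Å at the path's product end. The computation shows a C6-C5 separation of 2.08 Å in the transition state. The guess of 2.05 Å for C6-C5 is 0.03 Å shorter than the calculated value. The other new bond comes in with C8-C4 at 2.12 Å in the transition state. The guess of 2.40 Å for C8-C4 is 0.28 Å longer than the calculated value. The carbonyl group on the alkene lies under the diene (endo), and the other approach is not told here.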